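What sits at the reacting atoms is the first thing I read off this drawing: `C1C[C:3](=[O+:1][O-:7])C1.N#Cc1ccc(C[SH:8])cc1>>N#Cc1ccc(C[S:8][C:3]2([O:1][OH:7])CCC2)cc1`. The step drawn here, read from left to right, is an addition of the S-H bond of a single thiol molecule across a carbonyl oxide, computed in the gas phase.

The carbonyl oxide is built on a four-membered ring of carbon atoms. C3 is one member of that ring, with a methylene group on either side of it and no hydrogen of its own. Its double bond goes to O1, which bears a formal positive charge. O1 is bonded in turn to O7, an end oxygen that bears a formal negative charge. The thiol is a substituted benzyl compound: S8 holds H8 on one side and a methylene group on the other. That methylene stands on a benzene ring, and a cyano group occupies the ring carbon opposite it, para to the methylene.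

On the right of the arrow stands one neutral molecule that holds every atom of both reactants, with no formal charge on any atom. C3-S8 is the new bond between the two partners, and through it S8 links the benzylic methylene to C3. S8 ends up with carbon on both sides, a sulfide sulfur. S8-H8 breaks, H8 passes from S8 to O7, and O7-H8 forms as the second new bond. The end oxygen is now part of a hydroperoxide group, attached through O1 to C3. C3-O1 drops to a single bond. C3 carries four single bonds in the product: one to S8, one to O1 and one to each neighbouring methylene group.

The two levels differ in how the energy is computed, not in the structures: the geometries are those of B3LYP-D3(BJ)/def2-SVP; the energies are electronic, in the gas phase; each reaction energy is taken between the separate, relaxed molecules of the two sides. This step's reaction energy is -40.7 kcal/mol at B3LYP/def2-SVP and -50.1 kcal/mol at B3LYP-D3(BJ)/def2-SVP: a shift of -9.4 kcal/mol. For this class (92 counted steps), the shift has its median at -8.5 kcal/mol; -9.9 kcal/mol to -7.4 kcal/mol holds eight of ten; this step is among those counted and lies inside that span. With a further step of this class in hand, take 8.5 kcal/mol off its reaction energy at B3LYP/def2-SVP to estimate the one at B3LYP-D3(BJ)/def2-SVP, usually to within 1.4 kcal/mol, that span's farthest reach from its median; the margin is on the shift between the two levels alone, not on how accurate either level is. Applied to this step, the rule turns -40.7 kcal/mol into -49.2 kcal/mol (less 8.5 kcal/mol), where B3LYP-D3(BJ)/def2-SVP gives -50.1 kcal/mol, a gap of 0.9 kcal/mol, inside the margin; if the 8.5 kcal/mol is left out, the gap comes to 9.4 kcal/mol.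

How often such an estimate holds was counted on some computed cases of the class; for further cases it may hold less often.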